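`C1CO[B:1]([CH2:8][CH:2]=[CH2:6])O1.CC[CH:3]=[O:7]`

The bonds to be made are C6-C3 and B1-O7, and the bond to be broken is C8-B1, in the reaction `C1CO[B:1]([CH2:8][CH:2]=[CH2:6])O1.CC[CH:3]=[O:7]>>CC[C@@H:3]([CH2:6][CH:2]=[CH2:8])[O:7][B:1]1OCCO1`. As drawn, from left to right, this step is an allylboration of an aldehyde. The left side holds two molecules. One is an allyl boronate: B1 stands in a ring of five atoms, with two oxygens and two methylene carbons, and carries the allyl chain through C8. Along that chain, C8 is a methylene carbon joined to C2, and C2 is joined by a double bond to the methylene end C6. The other molecule is propanal, with an ethyl group and a hydrogen on C3 and a double bond from C3 to O7. The right side holds one molecule, a cyclic borate ester. C6-C3 is a new bond, and it joins the allyl chain to the former aldehyde carbon. B1-O7 is a new bond as well, and C8-B1 is lost. C2-C8 rises to a double bond, while C6-C2 and O7-C3 each drop to a single bond. On the product side, C3 bears a hydrogen, the ethyl group, C6 and O7, and it is drawn as a stereocentre of one configuration. B1 bears O7 and the two ring oxygens, and C8 is now a methylene end. Reaction energies are differences between the separate, relaxed molecules of the two sides; only the level of the energy changes: the geometries are those of B3LYP-D3(BJ)/def2-SVP; the comparison is of electronic energies in the gas phase. At B3LYP-D3(BJ)/def2-SVP this step's reaction energy is -42.2 kcal/mol; at ωB97M-V/def2-TZVP it is -40.6 kcal/mol: a shift of +1.6 kcal/mol. In this class, with 98 steps counted, shifts run from +0.6 kcal/mol to +2.9 kcal/mol in eight cases of ten, with a median of +2.0 kcal/mol; this step, one of those counted, lies inside that span. For a further step of this class, add 2.0 kcal/mol to its reaction energy at B3LYP-D3(BJ)/def2-SVP to estimate the one at ωB97M-V/def2-TZVP, usually to within 1.4 kcal/mol, that span's farthest reach from its median; such a margin covers the move from one level to the other and says nothing of the error left at the second. Worked on this step, -42.2 kcal/mol plus 2.0 kcal/mol makes -40.2 kcal/mol; the value computed at ωB97M-V/def2-TZVP is -40.6 kcal/mol, 0.4 kcal/mol away, inside the margin.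

How often such an estimate holds was counted on some computed cases of the class; for further cases it may hold less often.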